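`C[C@H:3]1[O:11][C@H:7]1CO>>C[CH2:3][O+:11]=[C-:7]CO`

`NO[C:5]1=[N:12][CH:10]=[C:2](O)C1>>NO[C:5]12C[C:2]1(O)[CH:10]=[N:12]2`

When the opening of an epoxide with a hydrogen shift from carbon to carbon is set beside the closing of a new carbon-carbon bond across a five-membered ring, what is the gap between the two barriers in electronic energy, what is it in free energy, and by how much does it move on the way?

The first reaction starts from an epoxide, `C[C@H:3]1[O:11][C@H:7]1CO`. The molecule has four carbon atoms and two oxygen atoms. Its ring has three members. These are C3, O11 and C7. C3 carries a methyl group and one hydrogen. C7 carries a hydroxymethyl group and the hydrogen H7. The drawing has three bonds to hydrogen in the methyl group, one on C3, one on C7, two in the methylene group and one in the hydroxyl group, eight bonds to hydrogen.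

Two bonds break and one forms. C3-C7 breaks, and the ring opens at its carbon-carbon side. C7-H7 breaks and C3-H7 forms: H7 leaves the carbon with the hydroxymethyl group and arrives at the carbon with the methyl group. O11-C7 rises to a double bond.

What comes out is an open chain, `C[CH2:3][O+:11]=[C-:7]CO`. C3 holds two hydrogens next to its methyl group and is the inner carbon of an ethyl group on O11. O11 is drawn with a formal positive charge. C7 is drawn with a formal negative charge; it has given up its hydrogen and keeps its hydroxymethyl group. The ring is gone, and the two formal charges and the double bond are new.

The second reaction starts from `NO[C:5]1=[N:12][CH:10]=[C:2](O)C1`. Here the ring has five members, one of them a nitrogen. The ring atoms are C5, N12, C10, C2 and an unlabelled methylene carbon that links C2 back to C5. Double bonds are drawn from C5 to N12 and from C10 to C2. C5 bears an aminooxy group, an oxygen that carries an amino group. C2 bears a hydroxyl group, and C10 bears one hydrogen. The drawing has two bonds to hydrogen in the amino group, one on C10, one in the hydroxyl group and two in the methylene group, six bonds to hydrogen.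

One bond forms here. C5-C2 forms, right across the ring. C2-C10 drops to a single bond, C10-N12 rises to a double bond, and C5-N12 drops to a single bond. Every hydrogen remains on the atom that bore it.

The result, `NO[C:5]12C[C:2]1(O)[CH:10]=[N:12]2`, has two fused rings. One ring has three members and the other has four. The new bond belongs to both. C5, the methylene carbon and C2 make up the one ring; C5, C2, C10 and N12 make up the other. The aminooxy group and the hydroxyl group now stand on the two carbons where the rings are fused, and one double bond is left of the two at the start.

Side by side, both reactions begin with one ring compound that bears a hydroxyl group, and both keep all their atoms in one molecule. A three-membered ring has a part in both: the first reaction opens one, the second reaction closes one. The epoxide is built of carbon, hydrogen and oxygen alone, while the five-membered ring compound holds two nitrogen atoms too. The first reaction ends in a chain with two formal charges, the second reaction in a bicycle drawn with none.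

Read off the lists of changing bonds, in the first reaction a hydrogen is among the atoms whose bonds form or break, in the second reaction none is; both start from one molecule and end as one.

The level is ωB97M-V/def2-TZVP on geometries from B3LYP-D3(BJ)/def2-SVP in the gas phase throughout; each barrier is counted from the minimum at the reactant end of the path. Temperature 298.15 K; zero-point and thermal terms from a frequency calculation at B3LYP-D3(BJ)/def2-SVP.

From electronic energy to free energy, the first reaction's barrier in kcal/mol reads 74.9 (electronic energy), 71.1 (zero-point energy added), 71.0 (enthalpy), 71.6 (free energy, harmonic, 1 atm), 71.3 (free energy, low modes after Grimme, 1 M).

From electronic energy to free energy, the second reaction's barrier in kcal/mol reads 73.2 (electronic energy), 70.6 (zero-point energy added), 70.8 (enthalpy), 70.3 (free energy, harmonic, 1 atm), 70.5 (free energy, low modes after Grimme, 1 M).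

From 1 atm to 1 M neither free-energy barrier moves: in each reaction one species becomes one saddle point. The low modes' treatment after Grimme moves the first reaction's barrier by -0.3 and the second's by +0.2 kcal/mol in the last step, apart from the standard state.

For the epoxide opening and the ring closure in turn, the calculation finds that zero-point energy shifts the first reaction's barrier by -3.8 and the second reaction's by -2.6 kcal/mol; 1.2 kcal/mol lies between the two steps, and the lower one is the first reaction's. C7-H7 breaks and C3-H7 forms on the way from epoxide to open chain; above 2,500 cm-1 the first reaction has eight modes in the reactant and seven at the saddle point, the second six and six; in both the first count equals the number of bonds to hydrogen atoms. With the bonds to hydrogen taken apart from the rest of each molecule, the modes above 2,500 cm-1 move the first reaction's barrier by -4.7 and the second's by -0.2 kcal/mol: the first reaction's part is the lower by 4.5 kcal/mol; all other modes together move the first's by +0.9 and the second's by -2.4 kcal/mol. Hydrogen shift beside ring closure: the zero-point step is the lower where a hydrogen is among the atoms whose bonds form or break, as in 79 of 100 pairs of this kind. The modes above 2,500 cm-1 are the stretches of the bonds to hydrogen; in the first reaction the hydrogen whose bond breaks has no such stretch at the saddle point, and that stretch's zero-point energy comes off the barrier.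

The move of H7 from C7 to C3 is a hydrogen going from carbon to carbon, and the first reaction's zero-point step, -3.8 kcal/mol, lies between the first and the last tenth of the 830 reactions from one molecule, where a hydrogen goes from carbon to carbon: median -3.7, first and last tenth -5.2 and -2.7 kcal/mol. In the ring closure every hydrogen keeps its place on the atom that bore it at the start: among the 5,257 reactions from one molecule with no hydrogen among the atoms whose bonds form or break the zero-point step has a median of -1.9 and its first and last tenth at -3.3 and -0.8 kcal/mol: the second reaction's, -2.6 kcal/mol, lies between these two tenths.

Back to the epoxide opening and the ring closure side by side: the first reaction's barrier less the second's is +1.7 kcal/mol in electronic energy and +0.8 kcal/mol in free energy (low modes after Grimme, 1 M): the gap moves by no more than 1.0 kcal/mol.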